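Bonds to account for in `Fc1ccc([C:2]#[N+:5][CH2-:1])cc1.CN(C)C(=O)[C:7]#[CH:9]>>CN(C)C(=O)[C:7]1=[CH:9][C:2](c2ccc(F)cc2)=[N:5][CH2:1]1`: C2-C9 and C1-C7 have to be made, and no bond has to be broken outright. As drawn, from left to right, this step is a 1,3-dipolar cycloaddition of a nitrile ylide to an alkyne.

Left side first. The nitrile ylide is a chain of three atoms, C2, N5 and C1. C2 is joined to N5 by a triple bond and carries a phenyl ring with a fluorine para to the point of attachment. N5 has the formal plus charge. C1 is a methylene end with two hydrogens and the formal minus charge. The other reactant is an alkyne with a triple bond between C7 and C9: C9 is the terminal carbon and bears one hydrogen, and C7 bears the carbonyl carbon of a dimethylamide group.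

Right side: one neutral molecule, a five-membered ring made of C1, C7, C9, C2 and N5. C2-C9 closes between the aryl-bearing carbon of the ylide and the terminal alkyne carbon. C1-C7 is the new bond between the methylene end and the amide-bearing alkyne carbon. C9-C7 drops from a triple to a double bond. The link between C2 and N5, triple on the left, is a double bond on the right. The formal charges on N5 and C1 are gone in the drawing.

Electronic energies in the gas phase are used throughout; reaction energies are differences between the separate, relaxed molecules of the two sides; the geometries come from B3LYP-D3(BJ)/def2-SVP and stay the same at both levels. At B3LYP-D3(BJ)/def2-SVP this step's reaction energy is -95.0 kcal/mol; at B3LYP-D3(BJ)/def2-TZVP it is -88.9 kcal/mol; that is a shift of +6.1 kcal/mol. Within the class, over 296 counted steps, the shift has its median at +5.6 kcal/mol; +5.1 kcal/mol to +6.4 kcal/mol holds eight of ten; this step is among those counted and lies inside that span. With a further step of this class in hand, add 5.6 kcal/mol to the value at B3LYP-D3(BJ)/def2-SVP, and the result estimates that step's reaction energy at B3LYP-D3(BJ)/def2-TZVP; 0.8 kcal/mol is the margin, as far as that span reaches from the median; the margin is on the shift between the two levels alone, not on how accurate either level is. Worked on this step, -95.0 kcal/mol plus 5.6 kcal/mol makes -89.4 kcal/mol; the calculation at B3LYP-D3(BJ)/def2-TZVP has -88.9 kcal/mol, a gap of 0.5 kcal/mol, inside the margin. For steps of this kind the more reliable ωB97M-V/def2-TZVP puts the reaction energy about 9 kcal/mol lower than B3LYP-D3(BJ)/def2-TZVP does, which would make it about -98 kcal/mol for this step.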